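`CC[S@@:5]([CH2:7][CH3:1])=[N:4]S(=O)(=O)c1ccoc1`

The first thought on seeing the structures goes to the nitrogen N4, doubly bonded to sulfur S5, and to the ethyl group on S5 that carries H1: `CC[S@@:5]([CH2:7][CH3:1])=[N:4]S(=O)(=O)c1ccoc1>>[CH2:1]=[CH2:7].CC[S:5][NH:4]S(=O)(=O)c1ccoc1`. As drawn, from left to right, this step is a syn elimination of a sulfilimine over five centres, the nitrogen taking the beta hydrogen, giving an alkene and a sulfenamide. The reactant holds two ethyl groups on S5, and N4 bears a sulfonyl group whose sulfur is attached to a furan ring. One ethyl group reacts, through C7 and C1; the other stays on S5 in the product `CC[S:5][NH:4]S(=O)(=O)c1ccoc1`, and the two carbons C1 and C7 leave as ethylene, `[CH2:1]=[CH2:7]`. As drawn, one bond forms, H1-N4, and two break, H1-C1 and C7-S5, while C1-C7 rises to a double bond and N4-S5 drops to a single bond. No formal charge is drawn on either side.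

The forecaster reasoned that the lone pair of N4 would be delocalised toward the neighbouring sulfonyl group. That delocalisation should weaken N4 as a proton acceptor. The forecaster expected this weakness to pull the hydrogen transfer toward a later stage and to raise the barrier somewhat. It thought the sulfur-carbon bond to an ethyl group long and soft, and it expected sulfur to tolerate the developing lone pair well. Cleavage of C7-S5 should therefore advance readily. The forecaster judged that C7, a primary carbon, would give the incipient alkene no special stabilisation, and that C1 would give none either. It judged the nitrogen of a sulfilimine a better internal base than the oxygen of a sulfoxide, but it expected the sulfonyl group to limit that gain. The forecaster concluded that the barrier would stand somewhat below that of the analogous sulfoxide, and it put a figure on that barrier. The forecaster pictured C7-S5 considerably stretched at the saddle point, with H1 between C1 and N4. It guessed a length for H1-C1 and one for C7-S5. It assumed that bond breaking and bond forming would both be substantially advanced but incomplete, and it concluded that the transition state would be central.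

Start with the bond to the migrating hydrogen. The optimised reactant has an H1-C1 distance of 1.10 Å at the reactant end of the path, and the saddle point has an H1-C1 distance of 1.30 Å at the transition state. The forecast of 1.40 Å for H1-C1 is 0.10 Å longer than the calculated value and counts as a hit. Next comes the bond to sulfur, where the computed structures have a C7-S5 distance of 1.83 Å at the reactant end of the path and a C7-S5 distance of 2.41 Å at the transition state. The forecast of 2.35 Å for C7-S5 is 0.06 Å shorter than the calculated value and counts as a hit. On the receiving side, the path passes through an H1-N4 distance of 1.41 Å and ends with an H1-N4 distance of 1.02 Å at the product end of the path. The four atoms H1, C1, C7 and S5 define an angle H1-C1-C7-S5 of -3° at the transition state.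

Bond orders are Wiberg bond orders in the IAO basis and charges are IAO charges, at B3LYP-D3(BJ)/def2-SVP. The saddle point carries an H1-N4 bond order of 0.37 at the transition state, an H1-C1 bond order of 0.52 and a C7-S5 bond order of 0.43. The carbon-carbon bond on its way to ethylene stands at a C1-C7 bond order of 1.38. The bond order of C7-S5 at the transition state, 0.43, is smaller than that of H1-C1, 0.52. Sulfur S5 carries 0.86 e on S5 at the reactant end of the path and then 0.49 e on S5 at the transition state. The nitrogen N4, at the other end of the sulfur-nitrogen link, carries -0.99 e on N4 at the reactant end of the path and then -0.82 e on N4 at the transition state.

How far has each bond come? H1-N4 stands at 42% of its change in bond order, H1-C1 stands at 46% of its change in bond order, and C7-S5 stands at 53% of its change in bond order. On average the three forming and breaking bonds stand at 47% of their change in bond order, and the step has a synchronicity of 0.93 at the transition state. H1-C1 and H1-N4 are about equally far along at the transition state. The blind forecast that the transition state would be central holds: the saddle point is central.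

The energy of the step remains. The level is ωB97M-V/def2-TZVP//B3LYP-D3(BJ)/def2-SVP in the gas phase, the energies are given in electronic energy and a barrier is counted from the reactant at its lowest located minimum, unless something else is named. For the step as a whole the calculation gives a reaction energy of 7.1 kcal/mol in electronic energy between the separate, relaxed molecules of the two sides at ωB97M-V/def2-TZVP//B3LYP-D3(BJ)/def2-SVP in the gas phase. The climb comes to a 35.3 kcal/mol barrier in electronic energy above the reactant at its lowest located minimum at ωB97M-V/def2-TZVP//B3LYP-D3(BJ)/def2-SVP in the gas phase. The blind forecast of 29.0 kcal/mol for the barrier in electronic energy above the reactant at its lowest located minimum at ωB97M-V/def2-TZVP//B3LYP-D3(BJ)/def2-SVP in the gas phase lies 6.3 kcal/mol under the calculated value.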